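The cyanomethyl member is drawn as `C[C:1]#[N+:8][S-:3].C[C:4](C)=[CH:5]CC#N>>C[C:1]1=[N:8][S:3][C:4](C)(C)[C@@H:5]1CC#N`, and the methoxycarbonyloxy member as `C[C:1]#[N+:8][S-:3].COC(=O)O[CH:5]=[C:4](C)C>>COC(=O)O[C@@H:5]1[C:1](C)=[N:8][S:3][C:4]1(C)C`. As drawn, from left to right, either reaction is a 1,3-dipolar cycloaddition of a nitrile sulfide to an alkene.

The single change between the two structures is the group on C5 of the alkene. In the cyanomethyl member, C5 carries a methylene carbon that bears a cyano group; in the methoxycarbonyloxy member, C5 carries an oxygen atom joined to the carbonyl carbon of a methyl carbonate unit. C5 is a reacting atom that receives a new bond, and the changed group stands directly on it. The remainder of each alkene is identical: C5 holds one hydrogen, and C4, the other alkene carbon, holds two methyl groups. The partner in both reactions is the same nitrile sulfide, a linear chain of C1, N8 and S3 with a methyl group on C1, a formal positive charge on N8 and a formal negative charge on S3. Two bonds form, C1-C5 and S3-C4, and no bond breaks as drawn. C1-N8 drops from a triple to a double bond, and C5-C4 drops to a single bond. Each product is a five-membered ring of C1, N8, S3, C4 and C5, in which C5 is a stereocentre and the changed group remains on it.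

Each structure is optimised at B3LYP-D3(BJ)/def2-SVP, and the harmonic frequencies are computed on it at the same level; the level B3LYP-D3(BJ)/def2-SVP and the gas phase apply to every barrier here; the two barriers have the same kind of zero: the separated molecules; a gap is called only where it is larger than 1.0 kcal/mol; 298.15 K and 1 atm, ideal gas, are the conditions of the free energies; two freely moving molecules have become one body at the saddle point, which trades translation and rotation for vibration, and the free energy counts this trade where the electronic energy does not. The barriers in electronic energy are 5.7 kcal/mol for the cyanomethyl member and 8.1 kcal/mol for the methoxycarbonyloxy member, a gap of 2.4 kcal/mol with the cyanomethyl member as the lower. In free energy one finds a barrier of 18.9 kcal/mol for the cyanomethyl member and of 20.9 kcal/mol for the methoxycarbonyloxy member; the gap is 2.0 kcal/mol, and the lower barrier is the cyanomethyl member's. Going from electronic energy to free energy, the barrier of the cyanomethyl member moves by +13.2 kcal/mol, that of the methoxycarbonyloxy member by +12.8 kcal/mol; the methoxycarbonyloxy member's barrier less the cyanomethyl member's makes a gap of +2.4 kcal/mol before the change and of +2.0 kcal/mol after, a move of 0.4 kcal/mol. Among 522 counted pairs that 364 reactions of the class form, by size, the median move is 13.0 kcal/mol for a barrier and 0.5 kcal/mol for a gap, and eight gaps of ten move by 1.0 kcal/mol or less; of the 284 pairs whose gap is called in electronic energy, the order in free energy is the same in 229, the reverse in 1 and too close to call in 54; this pair is one of those counted. Where a further pair of the class comes in, what the gap is in electronic energy serves as the estimate in free energy, and eight of ten stay within 1.0 kcal/mol of that; a single barrier is another matter: its median move, 13.0 kcal/mol, is at least twice the gap's, 0.5 kcal/mol; how true the harmonic treatment is lies outside these numbers. Worked on this pair: a move of 0.4 kcal/mol, within the allowance of 1.0 kcal/mol; the cyanomethyl member has the lower barrier in electronic energy and in free energy alike: the order holds.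

How often such an estimate holds was counted on some computed cases of the class; for further cases it may hold less often.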